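`C/[N:1]=[N+:5](\C)[N-:6]C1CC1.C1C[CH:4]=[CH:2]O1`

Methyl groups stand on N1 and N5, a cyclopropyl group on N6, and the ring oxygen on C2 in the reaction as drawn: `C/[N:1]=[N+:5](\C)[N-:6]C1CC1.C1C[CH:4]=[CH:2]O1>>C[N:1]1[N:5](C)[N:6](C2CC2)[C@@H:2]2OCC[C@H:4]12`. As drawn, from left to right, this step is a 1,3-dipolar cycloaddition of an azimine to an alkene. The azimine `C/[N:1]=[N+:5](\C)[N-:6]C1CC1` is an open chain of three nitrogen atoms with N5 in the middle. N1 is doubly bonded to N5, which carries the formal positive charge, and N6 is singly bonded to N5 and carries the formal negative charge. The alkene `C1C[CH:4]=[CH:2]O1` is a five-membered ring of one oxygen and four carbon atoms, and its double bond C4-C2 is part of that ring. C2 bears one hydrogen and the ring oxygen; C4 bears one hydrogen and a ring methylene. Two bonds form: N1-C4 joins the methyl-bearing end of the chain to the carbon next to the methylene, and N6-C2 joins the cyclopropyl-bearing end to the carbon next to oxygen. N1-N5 drops to a single bond, and C4-C2 drops to a single bond. The product `C[N:1]1[N:5](C)[N:6](C2CC2)[C@@H:2]2OCC[C@H:4]12` holds a new five-membered ring of three nitrogen and two carbon atoms, fused to the oxygen ring at the C4-C2 bond. The formal charges of N5 and N6 are gone from this neutral bicycle, in which C2 now bears N6 and the ring oxygen, and C4 bears N1 and the ring methylene. In this class two molecules meet at the saddle point; its barriers here are measured from the separated molecules, at B3LYP-D3(BJ)/def2-SVP, on that level's own geometries and harmonic frequencies, each gas ideal at 1 atm, 298.15 K. The transition state computed for this step is the endo one. From electronic to Gibbs free energy a barrier adds three changes: zero-point energy, thermal enthalpy, and entropy times minus the temperature. +15.1 kcal/mol: that is the correction of this step, whose barrier is 14.3 kcal/mol in electronic energy and 29.4 kcal/mol in free energy. Two molecules become one unit at the saddle point, so free motion turns into vibration: the entropy term alone comes to +14.6 kcal/mol. Four in five of 198 counted steps of the class show a correction from +14.1 kcal/mol to +16.4 kcal/mol, median +15.4 kcal/mol; this step's correction lies inside that range. On a further step of the class add 15.4 kcal/mol to the electronic barrier and keep a margin of 1.3 kcal/mol: that held in at least four of five counted steps. For this step the sum is 29.7 kcal/mol, the computed barrier 29.4 kcal/mol: a gap of 0.3 kcal/mol, inside the margin.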